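A: The bond to make in `CC(C)[C:3]#[N+:5][N-:8][CH:4]=[CH2:6]>>CC(C)[C:3]1=[N:5][N:8]=[CH:4][CH2:6]1` is C3-C6, and no bond is drawn as breaking. N8-C4 rises to a double bond, C4-C6 drops to a single bond, and C3-N5, drawn triple, ends up double.

B: Where do the two ends of that new bond sit in the reactant?

A: C6 is the terminal carbon of the vinyl group on N8, and C3 carries the isopropyl group. Formal charges stand on N5 and N8 in the reactant, and the product has none.

B: So the product is a ring of five atoms.

A: As drawn, from left to right, this step is a 1,5-electrocyclisation of an N-vinyl nitrile imine.

B: How high is the barrier to that ring? And when somebody says "the barrier", which number is meant? Does it stay put from one kind of energy to the next?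

A: Energies need a convention: the level is ωB97M-V/def2-TZVP//B3LYP-D3(BJ)/def2-SVP in the gas phase and the energies are given in electronic energy, unless something else is named; a barrier is counted from the reactant at its lowest located minimum. The calculation finds a 13.9 kcal/mol barrier in electronic energy above the reactant at its lowest located minimum at ωB97M-V/def2-TZVP//B3LYP-D3(BJ)/def2-SVP in the gas phase.

B: That is the bare electronic number. What comes next?

A: Zero-point energy is the vibrational energy that a molecule keeps even in its lowest state. With that term the step has a 13.0 kcal/mol barrier in electronic energy with zero-point energy above the reactant at its lowest located minimum at ωB97M-V/def2-TZVP//B3LYP-D3(BJ)/def2-SVP in the gas phase. Going from electronic energy to electronic energy with zero-point energy at B3LYP-D3(BJ)/def2-SVP in the gas phase moves the barrier, counted from the reactant at its lowest located minimum, by 0.9 kcal/mol, which counts as about the same.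

B: And enthalpy?

A: For enthalpy the step has a 12.3 kcal/mol barrier in enthalpy above the reactant at its lowest located minimum at ωB97M-V/def2-TZVP//B3LYP-D3(BJ)/def2-SVP in the gas phase. Going from electronic energy to enthalpy at B3LYP-D3(BJ)/def2-SVP in the gas phase lowers the barrier, counted from the reactant at its lowest located minimum, by 1.6 kcal/mol.

B: Where does free energy put it?

A: In the harmonic treatment the step has a 14.4 kcal/mol barrier in free energy (harmonic, 1 atm) above the reactant at its lowest located minimum at ωB97M-V/def2-TZVP//B3LYP-D3(BJ)/def2-SVP in the gas phase. Going from electronic energy to free energy (harmonic, 1 atm) at B3LYP-D3(BJ)/def2-SVP in the gas phase moves the barrier, counted from the reactant at its lowest located minimum, by 0.5 kcal/mol, which counts as about the same.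

B: What do the low modes do to that?

A: Treated after Grimme, they give a 13.9 kcal/mol barrier in free energy (low modes after Grimme, 1 atm) above the reactant at its lowest located minimum at ωB97M-V/def2-TZVP//B3LYP-D3(BJ)/def2-SVP in the gas phase.

B: Does the standard state touch either number?

A: The harmonic treatment gives a 14.4 kcal/mol barrier in free energy (harmonic, 1 M) above the reactant at its lowest located minimum at ωB97M-V/def2-TZVP//B3LYP-D3(BJ)/def2-SVP in the gas phase. The Grimme treatment gives a 13.9 kcal/mol barrier in free energy (low modes after Grimme, 1 M) above the reactant at its lowest located minimum at ωB97M-V/def2-TZVP//B3LYP-D3(BJ)/def2-SVP in the gas phase.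

B: Where does the step lead?

A: The step has a -37.1 kcal/mol reaction energy in electronic energy between the minima at the two ends of the path at B3LYP-D3(BJ)/def2-SVP in the gas phase. It shows a -48.5 kcal/mol reaction energy in electronic energy between the minima at the two ends of the path at ωB97M-V/def2-TZVP//B3LYP-D3(BJ)/def2-SVP in the gas phase.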